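The forecaster could see the two drawn structures, the list of bonds that change and the size of the ring at the saddle point; it could see no energy, no length and no bond order. The reactant is `[H]/N=[CH:9]\[CH:1]=[C:7]=[O:2]` and the product is `[H]/N=[CH:9]\[O:2][C:7]#[CH:1]`. Read side by side, the drawings show that C9, the carbon of the imine group, is bonded to C1 in the reactant and to O2 in the product. C9-O2 forms and C9-C1 breaks. C1-C7 is drawn double in the reactant and triple in the product, and C7-O2 drops to a single bond. The reacting atoms C9, C1, C7 and O2 form a ring of four atoms at the transition state.

The forecaster reasoned that the product should lie well above the reactant in energy. It reasoned that the barrier would have to exceed that difference. The forecaster argued that bridging the two outer atoms of a nearly linear three-atom unit should demand a strong bend at C7, which it thought would add to the cost. In the forecaster's view the unsaturated migrating carbon could take up an in-plane lone pair of O2, which it thought would ease the shift compared with that of a saturated group. The forecaster judged that a shift to oxygen would remain demanding all the same, and it reasoned toward its barrier by adding a further increment above the product. The forecaster inferred that a transition state of so energy-demanding a step should look like the product, so it expected C9-C1 to be largely broken. It expected C9-O2 to be fairly advanced though longer than a normal single bond. The forecaster pictured C9 above C7 in the bent fragment, and it guessed both distances from the expected separation of C1 and O2.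

The energies are electronic energies at B3LYP-D3/TZVP in the gas phase, each side as the set optimised it: the energies and the saddle point come from the RGD1 data set, which assigned the saddle point to this reaction with a trained classifier and reports no path followed from it at a DFT level. Ours are the bond orders (Wiberg, IAO basis) and the IAO charges, at B3LYP-D3(BJ)/def2-SVP on the set's geometries.

The geometry of the saddle point comes before the energies. For the forming bond the optimised structure has a C9-O2 distance of 2.06 Å at the transition state. On this contact, the forecast of 1.75 Å for C9-O2 came out 0.31 Å too short. The breaking bond appears with a C9-C1 distance of 2.51 Å. The forecast of 2.05 Å for C9-C1 came out 0.46 Å too short.

The bond orders describe the same picture in another currency. The four-atom ring shows a C9-O2 bond order of 0.24 and a C9-C1 bond order of 0.16. The two bonds that only change their order stand at a C1-C7 bond order of 2.30 and a C7-O2 bond order of 1.40.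

The energies complete the case. Between the two sides the calculation finds a 38.2 kcal/mol reaction energy. The way back has a 43.9 kcal/mol reverse barrier above the product. In the forward direction the saddle point corresponds to a barrier of 82.1 kcal/mol above the reactant. As to that height, the blind forecast of 68.0 kcal/mol for the barrier came out 14.1 kcal/mol too low.

What remains is the position of the saddle point between the two sides, expressed as shares of the change in bond order: C9-O2 has made 21% of its change in bond order at the transition state, and C9-C1 has made 87% of its change in bond order. At the transition state, C9-O2 is less advanced than C9-C1. The two forming and breaking bonds have made 54% of their change in bond order on average at the transition state. Regarding the character of the transition state, the blind forecast that the transition state would be late does not hold: this is a central transition state.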